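`CCC(=O)c1ccc[c:5]([C:6](=O)[N:8]=[N+:3]=[N-:9])c1`

Question: in the step drawn here, which bonds change between which atoms, what barrier does the step have at each of two kinds of calculation, and what does that say for a next step of its class?

A benzene ring carries two groups with one ring carbon between them: an acyl azide group at C5 and a propanoyl group, an ethyl ketone, at the other position. The reaction as drawn is `CCC(=O)c1ccc[c:5]([C:6](=O)[N:8]=[N+:3]=[N-:9])c1>>CCC(=O)c1ccc[c:5]([N:8]=[C:6]=O)c1.[N:3]#[N:9]`. As drawn, from left to right, this step is a Curtius rearrangement.

Both ring neighbours of C5 carry hydrogen. C5 is bonded to the carbonyl carbon C6, which bears its oxygen by a double bond and N8 by a single bond. N8 is joined by a double bond to N3, which has the formal positive charge. N3 is joined by a double bond to N9, which has the formal negative charge. The propanoyl group holds no labelled atom, and none of its bonds stands among those that change.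

Between the two sides of the reaction, one bond forms and two break. C5-C6 breaks, and C5-N8 forms in the same step, so the ring carbon now bears nitrogen where it bore carbon. N8-N3 breaks, which parts the chain of three nitrogens. C6-N8 rises to a double bond. C6 now bears two atoms, N8 and its oxygen, each by a double bond: this is the new isocyanate group on the ring. N3 and N9 leave as a separate molecule, dinitrogen, with a triple bond between them and neither formal charge.

Counted from the reactant at its lowest located minimum: electronic energies, gas phase, geometries from B3LYP-D3(BJ)/def2-SVP throughout. At B3LYP/def2-SVP this step's barrier is 40.8 kcal/mol, at B3LYP-D3(BJ)/def2-SVP 41.2 kcal/mol: a move by +0.4 kcal/mol. The class's own record, 203 steps computed alike: a median move of +0.3 kcal/mol, eight of ten from -0.2 kcal/mol to +0.6 kcal/mol: this step lies inside that span. The class's median move, +0.3 kcal/mol, is small: what counts on a next step of this class computed alike is the allowance: the barrier at B3LYP/def2-SVP with the median added came within 0.5 kcal/mol of the barrier at B3LYP-D3(BJ)/def2-SVP in eight of ten or more of these steps. Held against this step: the sum, 41.1 kcal/mol, lies 0.1 kcal/mol from the barrier at B3LYP-D3(BJ)/def2-SVP, 41.2 kcal/mol: inside the allowance. On the same geometries the more reliable ωB97M-V/def2-TZVP gives this step a barrier of 32.1 kcal/mol.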